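`CC(=O)OC[CH2:4][C:7](C)(C)[Se@:9](C)=[O:5]`

Selenium, here Se9, carries a methyl group and the oxygen O5, drawn with a double bond to it. Se9 sits on C7, a carbon that bears two further methyl groups. Next to C7 stands C4, which holds the hydrogen H4 and a methylene group; that methylene group is tied through oxygen to an acetyl group, and this ester end is drawn alike on both sides. The reaction as drawn is `CC(=O)OC[CH2:4][C:7](C)(C)[Se@:9](C)=[O:5]>>CC(=O)OC[CH:4]=[C:7](C)C.C[Se:9][OH:5]`. The step drawn here, read from left to right, is a selenoxide syn elimination.

Reading the two sides against each other, H4-O5 forms, and H4-C4 and C7-Se9 break. One bond forms and two break. C4-C7 rises to a double bond, which gives the alkene on the right, and Se9-O5 drops to a single bond. Selenium goes off with its methyl group and with O5, and O5 now bears the former H4. The hydrogen that O5 receives comes from the carbon next to the one that holds selenium. What the drawing leaves open is where the transition state lies and in what sequence the bonds change.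

The level is B3LYP-D3(BJ)/def2-SVP in the gas phase, the energies are given in electronic energy and a barrier is counted from the minimum at the reactant end of the path, unless something else is named. Charges are IAO charges and bond orders are Wiberg bond orders in the IAO basis. The atoms to look at on the computed path are H4, C4 and O5, and also Se9 and C7. Once 25% of the stretch of the path in which the bonds change lies behind, the electronic energy at B3LYP-D3(BJ)/def2-SVP in the gas phase has come to 8.4 kcal/mol above the minimum at the reactant end of the path; H4-O5 measures 1.75 Å (bond order 0.11), H4-C4 measures 1.13 Å (0.81), C7-Se9 measures 2.40 Å (0.63).

Where on this stretch does the transition state lie? The transition state is reached at 50% of the stretch of the path in which the bonds change. How high does it stand? The calculated climb to it comes to a barrier of 13.5 kcal/mol above the minimum at the reactant end of the path, in electronic energy at B3LYP-D3(BJ)/def2-SVP in the gas phase. Next to it stands a barrier of 21.2 kcal/mol above the minimum at the reactant end of the path, in electronic energy at ωB97M-V/def2-TZVP//B3LYP-D3(BJ)/def2-SVP in the gas phase.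

Do H4-C4 and H4-O5 change together or one after the other? Along the path H4-C4 and H4-O5 change together. And how do those two bonds stand at the transition state? H4-C4 and H4-O5 are about equally far along at the transition state. What of C7-Se9? C7-Se9 has made half of its change by 52% of the stretch of the path in which the bonds change. How far have the forming and breaking bonds come at the transition state? The three forming and breaking bonds have made 44% of their change in bond order at the transition state, on average: by that measure (under 40% early, over 60% late) it is central; where it lies on the way, in per cent of the stretch, is another measure.

Beyond the transition state the atoms to look at remain H4, O5, C4, Se9 and C7. Once 75% of the stretch of the path in which the bonds change lies behind, the electronic energy at B3LYP-D3(BJ)/def2-SVP in the gas phase has come to 1.3 kcal/mol above the minimum at the reactant end of the path; H4-O5 measures 1.00 Å (bond order 0.76), H4-C4 measures 1.77 Å (0.11), C7-Se9 measures 2.69 Å (0.15). The path goes on beyond the point at 75% of that stretch: the energy there is still 12.9 kcal/mol above the minimum at the product end of the path. The calculation finds a -11.6 kcal/mol reaction energy between the minima at the two ends of the path, in electronic energy at B3LYP-D3(BJ)/def2-SVP in the gas phase.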